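What sits on the atoms that react here? Take the reaction as drawn: `C[S@:7](=[O:6])[C:9]1([CH3:5])CCC1>>C[S:7][OH:6].C1C[C:9](=[CH2:5])C1`. The step drawn here, read from left to right, is a sulfoxide syn elimination. Look at the sulfur, S7: it is a stereocentre as drawn, and it carries a methyl group, the doubly bonded oxygen O6 and the carbon C9. What is C9? It is a quaternary carbon of a cyclobutane ring, and beyond its two ring bonds it bears a methyl group, whose carbon is C5 and which holds H5 among its hydrogens. Which bonds change? H5-C5 breaks, C9-S7 breaks, H5-O6 forms, and C5-C9 rises to a double bond. Two molecules come out: a cyclobutane with C5 as an exocyclic methylene end on C9, and a sulfenic acid in which O6, now singly bonded to S7, bears the former H5. Geometries from B3LYP-D3(BJ)/def2-SVP; on them electronic energies in the gas phase, barriers from the reactant at its lowest located minimum. +1.2 kcal/mol: by so much this step's barrier moves from M06-2X/def2-TZVP, 37.6 kcal/mol, to ωB97M-V/def2-TZVP, 38.8 kcal/mol. In its class 121 steps are computed alike, median move +1.5 kcal/mol; between +1.0 kcal/mol and +1.8 kcal/mol fall eight of ten moves: this step lies inside that span. The ωB97M-V/def2-TZVP barrier of a next step computed alike is estimated from its M06-2X/def2-TZVP barrier by adding the class's median, and 0.5 kcal/mol is the allowance: the sum lay that near in eight of ten or more of the steps counted. If nothing is added, this step's barrier at M06-2X/def2-TZVP is 1.2 kcal/mol off the one at ωB97M-V/def2-TZVP; the sum with the median, 39.1 kcal/mol, is 0.3 kcal/mol off, within the allowance. The 121 steps counted do not include this step.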